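A forecast made from the drawing alone has the structures, the bonds that change, the level and the medium to go on, and no number of the calculation. The reaction as drawn is `C=[N:7][CH2:8][O:1][C:4](=C)NC>>[O:1]=[CH2:8].C=[N:7][C:4](=C)NC`. In the reactant, C4 carries a methylene end and a methylamino group and is joined to O1; O1 is joined to C8, and C8 to N7, which bears a double bond to a second methylene end. Across the step the C4-N7 bond forms, the C4-O1 and C8-N7 bonds break, and C8-O1 rises to a double bond, so formaldehyde leaves. The atoms C4, O1, C8 and N7 make up the ring of four atoms at the transition state.

The forecaster pictured a concerted fragmentation with C4 swinging over to N7 as the C4-O1 and C8-N7 bonds let go. The forecaster reasoned that the amino group would stabilise positive character developing at C4. The forecaster argued that the lone pair of N7 could attack C4 with the carbon-nitrogen double bond left intact. The forecaster thought that the new carbonyl group would supply a strong driving force. The forecaster judged that the geometric constraints of a four-membered arrangement would still limit that relief. It concluded that this balance would fix the barrier. The forecaster expected the forming C4-N7 bond to be long but clearly engaged at the saddle point. It expected the breaking C8-N7 bond to be clearly stretched as well. The forecaster concluded that the transition state would be central, since the forming bond and both breaking bonds should all be partly developed and the release of formaldehyde should come mostly after the saddle.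

The level is ωB97M-V/def2-TZVP//B3LYP-D3(BJ)/def2-SVP in the gas phase and the energies are given in electronic energy, unless something else is named; a barrier is counted from the minimum at the reactant end of the path. For the overall change the calculation gives a 9.5 kcal/mol reaction energy in electronic energy between the minima at the two ends of the path at ωB97M-V/def2-TZVP//B3LYP-D3(BJ)/def2-SVP in the gas phase. The step is uphill between these minima, so the forecast of a strong driving force does not hold in electronic energy at this level. The climb comes out as a barrier of 58.7 kcal/mol in electronic energy above the minimum at the reactant end of the path at ωB97M-V/def2-TZVP//B3LYP-D3(BJ)/def2-SVP in the gas phase. The blind forecast of 38.0 kcal/mol for the barrier in electronic energy above the minimum at the reactant end of the path at ωB97M-V/def2-TZVP//B3LYP-D3(BJ)/def2-SVP in the gas phase was 20.7 kcal/mol too low. The motion across the barrier appears as a single imaginary frequency of 535i cm-1.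

Geometry comes next, starting with the new bond to N7. The computed structures give C4-N7 measuring 1.41 Å at the product end of the path and C4-N7 measuring 1.73 Å at the transition state. The forecast of 2.05 Å for C4-N7 was 0.32 Å too long. The bond that joins C8 to N7 is the next to inspect. The path takes it through C8-N7 measuring 1.44 Å at the reactant end of the path and C8-N7 measuring 1.47 Å at the transition state. The forecast of 1.90 Å for C8-N7 was 0.43 Å too long. The oxygen side of the ring opens at C4, with C4-O1 measuring 1.37 Å at the reactant end of the path and C4-O1 measuring 1.79 Å at the transition state.

The bond orders are of Wiberg's kind, in the IAO basis and the charges are IAO charges, at B3LYP-D3(BJ)/def2-SVP. In bond orders the ring shows a C4-N7 bond order of 0.57 at the transition state and a C4-O1 bond order of 0.48. The two bonds at C8 carry a C8-N7 bond order of 0.93 and a C8-O1 bond order of 1.07. The bond order of C4-O1 at the transition state, 0.48, is smaller than that of C8-N7, 0.93. At the oxygen the calculation pairs O1 with a charge of -0.36 e at the reactant end of the path with O1 with a charge of -0.54 e at the transition state. The nitrogen has N7 with a charge of -0.24 e at the reactant end of the path and N7 with a charge of -0.05 e at the transition state.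

The imaginary mode divides its motion among the ring bonds: C4-O1 makes up 59% of the stretching of the three forming and breaking bonds in the imaginary mode, and C4-N7 makes up 38% of the stretching of the three forming and breaking bonds in the imaginary mode. C8-N7 makes up 2% of the stretching of the three forming and breaking bonds in the imaginary mode. There remains the question of how far each bond has come. Counted by bond order, C4-N7 has made 54% of its change in bond order at the transition state, and C4-O1 has made 52% of its change in bond order. For the third bond, C8-N7 has made 9% of its change in bond order. On average the three forming and breaking bonds stand at 38% of their change in bond order, with a synchronicity of 0.62 at the transition state. The path has a single stage, and along the path C4-N7 and C4-O1 change together. Along the path C8-N7 lags behind C4-N7. As for where the saddle point stands, the blind forecast that the transition state would be central does not hold: the saddle point is early.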